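`CCC[C:7]#[N+:8][S-:2].c1cc([C:9]#[CH:4])ccn1>>CCC[c:7]1[n:8][s:2][cH:4][c:9]1-c1ccncc1`

`CCC[C:7]#[N+:8][S-:2].FC(F)(F)[C:9]#[CH:4]>>CCC[c:7]1[n:8][s:2][cH:4][c:9]1C(F)(F)F`

One class holds both reactions shown: taken from left to right as drawn, either one is a 1,3-dipolar cycloaddition of a nitrile sulfide to an alkyne.

One group is changed from one reaction to the other: the 4-pyridyl member has a 4-pyridyl ring on C9, and the trifluoromethyl member has a trifluoromethyl group on C9. On the left-hand side of each reaction stand two separate molecules, a nitrile sulfide and an alkyne. The nitrile sulfide has the chain C7, N8, S2, with a triple bond C7-N8, a formal plus charge on N8 and a formal minus charge on S2. The alkyne has a triple bond C9-C4, and C4 carries a hydrogen. On the right-hand side of each reaction stands one uncharged molecule with a five-membered ring. Two bonds are new in it, C7-C9 and S2-C4, and they close the ring. Every pair of atoms bonded on the left-hand side stays bonded on the right-hand side, but the triple bonds are gone: C7-N8 and C9-C4 are now ring bonds. The changed group sits directly on C9 on both sides: on an atom of the alkyne triple bond on the left, and on a ring carbon that carries the new bond C7-C9 on the right. The 4-pyridyl group is joined through its ring carbon para to its nitrogen, the trifluoromethyl group through its carbon.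

Right-hand side less left-hand side, taken between the separate, relaxed molecules of the two sides: that is either member's reaction energy; neither the kind of energy nor the level changes: each number is an electronic reaction energy at B3LYP-D3(BJ)/def2-SVP; a difference of 1.0 kcal/mol or less is too close to call; above that, the lower reaction energy is the more negative or less positive one; the structures of reactants and products were optimised once, in the gas phase, and both media use them. In the gas phase the reaction energy of the 4-pyridyl member is -79.2 kcal/mol and that of the trifluoromethyl member -88.0 kcal/mol; the trifluoromethyl member's reaction energy is the lower of the two, by 8.8 kcal/mol. The 4-pyridyl member has a reaction energy of -74.7 kcal/mol in a conductor-like polarizable continuum model of acetonitrile, the trifluoromethyl member one of -82.7 kcal/mol: a difference of 8.0 kcal/mol, and the trifluoromethyl member lies lower. The difference, the trifluoromethyl member's reaction energy less the 4-pyridyl member's, is itself a reaction energy: that of a formal exchange, the trifluoromethyl member's reaction run forwards and the 4-pyridyl member's run backwards. The 4-pyridyl member's reaction energy shifts by +4.5 kcal/mol between the gas phase and the conductor-like model of acetonitrile; the trifluoromethyl member's shifts by +5.3 kcal/mol; that takes the difference from -8.8 kcal/mol to -8.0 kcal/mol: a change of 0.8 kcal/mol. For this class the count runs over 363 pairs, which draw on 281 reactions: 0.4 kcal/mol is the median size of a difference's change, 3.5 kcal/mol that of a reaction energy's shift; in eight pairs out of ten the change is 1.0 kcal/mol or less; a lower member is named in the gas phase in 186 pairs; in the conductor-like model of acetonitrile that member stays lower in 168, gives way in 6, and the call is too close in 12; this pair is part of that count. Looking ahead to the next pair of this class, the difference in the gas phase is kept as the estimate in the conductor-like model of acetonitrile, with 1.0 kcal/mol either way covering eight cases out of ten; of the 186 ranked pairs the ranking survives in 168; for a single reaction energy the median shift is 3.5 kcal/mol, two times the difference's 0.4 kcal/mol or more; whether the continuum model is right in itself, these counts do not say. In this pair the difference changes by 0.8 kcal/mol, within the rule's 1.0 kcal/mol; in the gas phase as in the conductor-like model of acetonitrile, the lower reaction energy belongs to the trifluoromethyl member.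

How often such an estimate holds was counted on some computed cases of the class; for further cases it may hold less often.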